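`F[Si:1](F)(F)[CH2:5]/[CH:2]=[CH:4]/c1cccnc1>>F[Si:1](F)(F)[C@@H:4](c1cccnc1)[CH:2]=[CH2:5]`

`COC(OC)/[CH:4]=[CH:2]/[CH2:5][Si:1](F)(F)F>>COC(OC)[C@H:4]([CH:2]=[CH2:5])[Si:1](F)(F)F`

Read from left to right, both reactions drawn here are of one class: each is a 1,3-silyl shift of an allylsilane.

Same core in both: a trifluorosilyl group, with its three fluorines on Si1, sits on the methylene carbon C5; C5 is joined to C2, and C2 is double-bonded to C4. So each reactant carries Si1 at one end of the three-carbon chain C5, C2, C4. For the 3-pyridyl member and the dimethoxymethyl member alike, Si1-C4 forms and Si1-C5 breaks. C5-C2 rises to a double bond and C2-C4 drops to a single bond.

The one thing changed is the group on C4. In the 3-pyridyl member it is a six-membered aromatic ring with one nitrogen, bonded to C4 through a ring carbon that has one further ring carbon between it and the nitrogen. In the dimethoxymethyl member it is a saturated carbon bearing one hydrogen and two methoxy groups, bonded to C4 directly. Either way the group stands on C4, one of the two atoms of the new bond Si1-C4.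

Each product is an isomer of its reactant and ends in a vinyl unit made of C2 and C5. C4 now bears Si1, the varied group, one hydrogen and C2, and is drawn as a stereocentre of one configuration.

The barriers are given at B3LYP-D3(BJ)/def2-SVP, in the gas phase, all of them; gaps of 1.0 kcal/mol or less are left uncalled; for either member a barrier is the height above the reactant at its lowest located minimum; each structure is optimised at B3LYP-D3(BJ)/def2-SVP, and the harmonic frequencies are computed on it at the same level; 298.15 K and 1 atm, ideal gas, are the conditions of the free energies.

In electronic energy, the 3-pyridyl member has a barrier of 47.6 kcal/mol and the dimethoxymethyl member one of 43.9 kcal/mol; between the two lies a gap of 3.7 kcal/mol, the dimethoxymethyl member being the lower.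

In free energy the barrier is 49.0 kcal/mol for the 3-pyridyl member and 46.1 kcal/mol for the dimethoxymethyl member; between the two lies a gap of 2.9 kcal/mol, the dimethoxymethyl member being the lower.

The 3-pyridyl member's barrier moves by +1.4 kcal/mol from electronic energy to free energy, the dimethoxymethyl member's by +2.2 kcal/mol; with its sign, as the dimethoxymethyl member's barrier less the 3-pyridyl member's, the gap reads -3.7 kcal/mol and then -2.9 kcal/mol: a move of 0.8 kcal/mol.

For the 245 pairs counted in this class, which 186 reactions make up, a gap moves by 0.3 kcal/mol in the median where a barrier moves by 0.4 kcal/mol (sizes alone), and by 0.6 kcal/mol or less in eight pairs of ten; the order that is called in electronic energy, in 158 pairs, stands in free energy in 145, is turned round in none and is too close to call in 13; this pair is among those counted.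

Turning to a further pair of the class, carry the gap over from electronic energy to free energy unchanged and allow 0.6 kcal/mol, which covers eight cases of ten; a single barrier moves further, though by less than twice as much: 0.4 kcal/mol in the median against 0.3 kcal/mol; what is counted is what the change of the kind of energy does to a pair's gap, not the error of the harmonic treatment.

Here the gap moves by 0.8 kcal/mol, which is beyond the allowance of 0.6 kcal/mol; and the order stands: the lower barrier is the dimethoxymethyl member's in electronic energy and in free energy.

How often such an estimate holds was counted on some computed cases of the class; for further cases it may hold less often.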